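`C[Si](C)(C)O[C:9]1=[CH:3][CH2:7][S:1](=O)(=O)[C@@H:2]1C`

C2-S1, C7-S1, C2-C9, C3-C7 and C9-C3 are the bonds at stake in this reaction: `C[Si](C)(C)O[C:9]1=[CH:3][CH2:7][S:1](=O)(=O)[C@@H:2]1C>>C[Si](C)(C)O/[C:9](=[CH:2]/C)[CH:3]=[CH2:7].O=[S:1]=O`. As drawn, from left to right, this step is a cheletropic loss of sulfur dioxide from a 3-sulfolene to a diene.

What is the reactant? It holds a five-membered ring of S1, C2, C9, C3 and C7. S1 is a sulfone sulfur: it carries two oxygens, each by a double bond, and is bonded in the ring to C2 and to C7. C7 is a methylene carbon between S1 and C3. C3 bears one hydrogen and is joined to C9 by the one carbon-carbon double bond of the ring. C9 bears a trimethylsilyloxy group, and with that group on it the C9-C3 double bond is a silyl enol ether. C2 bears a methyl group and one hydrogen, and it is drawn as a stereocentre of defined configuration.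

What leaves the molecule? C2-S1 breaks and C7-S1 breaks. S1 departs with both its oxygens as sulfur dioxide, bonded to no carbon, and the ring is gone.

What is new in the carbon chain? C2-C9 rises to a double bond, C3-C7 rises to a double bond, and C9-C3 drops to a single bond. The open-chain diene ends in a terminal methylene at C7. C2 keeps its methyl group and its hydrogen, and C9 keeps its trimethylsilyloxy group. The C2-C9 double bond is drawn with a defined geometry: the methyl group on C2 and the oxygen on C9 stand on opposite sides of it.

On geometries from B3LYP-D3(BJ)/def2-SVP throughout: electronic energies in the gas phase, with barriers from the reactant at its lowest located minimum. At B3LYP/def2-SVP this step's barrier is 19.7 kcal/mol, at B3LYP-D3(BJ)/def2-SVP 18.8 kcal/mol: a move by -0.9 kcal/mol. Of its class 477 steps are computed alike: for them that move has a median of 0.0 kcal/mol, and eight of ten lie between -1.0 kcal/mol and +1.1 kcal/mol: this step lies inside that span. A small median move, 0.0 kcal/mol: on a next step of this class computed alike allow for 1.1 kcal/mol around the barrier at B3LYP/def2-SVP with the median added: so near the sum came to the barrier at B3LYP-D3(BJ)/def2-SVP in eight of ten or more of these steps. This step's own sum, 19.7 kcal/mol, misses its barrier at B3LYP-D3(BJ)/def2-SVP by 0.9 kcal/mol: within the allowance. This step's barrier is better taken from ωB97M-V/def2-TZVP, which on the same geometries gives 35.1 kcal/mol.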